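`[H]/N=C\[C:4](=[CH2:2])[CH2:5][CH:6](C)[NH2:9]`

What happens when this unsaturated amine splits into two imines, and how high is the barrier?

The ring of reacting atoms at the saddle point has six atoms, H9, C2, C4, C5, C6 and N9, and the step that passes through it is `[H]/N=C\[C:4](=[CH2:2])[CH2:5][CH:6](C)[NH2:9]>>[H]/[N:9]=[CH:6]\C.[H]/N=C\[C:4]([CH3:2])=[CH2:5]`. A carbon-hydrogen bond forms, a carbon-carbon bond breaks, a hydrogen-nitrogen bond breaks, a carbon-carbon single bond becomes a double bond, a carbon-nitrogen single bond becomes a double bond and a carbon-carbon double bond becomes a single bond: this pattern the step shares with the other members of its class, steps that start from one molecule, all from two public data sets, all recomputed at one level. In the steps of one class the same bonds change and the same ones share an atom; the members have at most 10 non-hydrogen atoms.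

Let us take the reactant atom by atom. It is one open-chain molecule. C6 carries a methyl group, one hydrogen and the amino nitrogen N9, and N9 carries H9 and one further hydrogen. C6 is bonded to the methylene carbon C5, and C5 is bonded to C4. C4 carries a carbon that stands in a double bond to an imine nitrogen, and C4 also stands in a double bond to the terminal methylene carbon C2.

Now the changes. N9-H9 breaks and C2-H9 forms, which places H9 on the terminal carbon. C6-C5 breaks, and the chain parts into two molecules. C6-N9 rises to a double bond, C5-C4 rises to a double bond, and C4-C2 drops to a single bond.

One product is the small imine `[H]/[N:9]=[CH:6]\C`, with its methyl group on C6. The other is `[H]/N=C\[C:4](=[CH2:5])[CH3:2]`, in which C2 is a methyl carbon and C5 is the new methylene end.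

B3LYP-D3(BJ)/def2-SVP for energies, geometries and harmonic frequencies alike, an ideal gas at 298.15 K and 1 atm; in this class one molecule passes through the saddle point, and barriers count from the minimum at the reactant end of the path. The Gibbs free energy of activation is the electronic barrier plus the changes in zero-point energy and thermal enthalpy, plus the entropy term, which is minus the temperature times the change in entropy. This step has an electronic barrier of 45.1 kcal/mol; in free energy it stands at 39.7 kcal/mol: a correction of -5.4 kcal/mol. Taken alone the entropy term amounts to -0.3 kcal/mol; with one molecule, translation is kept and rotation nearly so, and what changes is vibration. Four in five of 44 counted steps of the class show a correction from -5.0 kcal/mol to -2.7 kcal/mol, median -4.2 kcal/mol; this step's correction lies under that range. A margin of 1.5 kcal/mol around the electronic barrier less 4.2 kcal/mol took in at least four in five of these steps: keep it for a further step. Here: 40.9 kcal/mol with the median correction, 39.7 kcal/mol by the calculation: 1.2 kcal/mol apart, inside the margin; the margin is the longer of that range's two sides from the median, so a step beyond the end nearer the median can still lie inside it. On the same geometries the more reliable ωB97M-V/def2-TZVP gives this step an electronic barrier of 52.8 kcal/mol.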